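The methoxy member: `CO[C:2]1=[C:1](C)[CH2:7][S:4](=O)(=O)[CH2:6]1>>CO[C:2]([C:1](C)=[CH2:7])=[CH2:6].O=[S:4]=O`. The ethoxycarbonyl member: `CCOC(=O)[C:2]1=[C:1](C)[CH2:7][S:4](=O)(=O)[CH2:6]1>>CCOC(=O)[C:2]([C:1](C)=[CH2:7])=[CH2:6].O=[S:4]=O`. As drawn, from left to right, either reaction is a cheletropic loss of sulfur dioxide from a 3-sulfolene to a diene.

The single change between the two structures is the group on C2: the methoxy member carries a methoxy group there, joined through its oxygen atom, and the ethoxycarbonyl member an ethoxycarbonyl group, joined through its carbonyl carbon. The rest of the two reactants is identical. Each reactant is a five-membered cyclic sulfone, its ring made of one sulfur atom with two oxygen atoms on it, two methylene carbons and two alkene carbons. Around the ring, S4 is bonded to C6 and C7, C6 to C2, and C7 to C1, with the double bond between C1 and C2 and a methyl group on C1. In both reactions C7-S4 and C6-S4 break, and no bond forms between atoms that were apart. The C1-C2 double bond drops to a single bond, C7-C1 rises to a double bond and C2-C6 rises to a double bond. C2 itself neither gains nor loses a neighbour; it stands next to C6, which loses its bond to S4. The products are sulfur dioxide, which holds S4 and its two oxygen atoms, and an open-chain diene that keeps the methyl group on C1 and the varied group on C2.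

Two barriers that lie 1.0 kcal/mol or less apart count as too close to call; the two barriers have the same kind of zero: the reactant at its lowest located minimum; one set of geometries, from B3LYP-D3(BJ)/def2-SVP, serves both kinds of energy, and the harmonic frequencies come from there too; the barriers are given at B3LYP-D3(BJ)/def2-SVP, in the gas phase, all of them; for the free energies every molecule counts as an ideal gas at 1 atm and 298.15 K. The methoxy member comes to a barrier of 17.9 kcal/mol in electronic energy, the ethoxycarbonyl member to one of 22.4 kcal/mol: the methoxy member has the lower barrier, by 4.5 kcal/mol. For the methoxy member the barrier in free energy is 16.2 kcal/mol, for the ethoxycarbonyl member it is 19.5 kcal/mol; the gap is 3.3 kcal/mol, and the lower barrier is the methoxy member's. The methoxy member's barrier moves by -1.7 kcal/mol from electronic energy to free energy, the ethoxycarbonyl member's by -2.9 kcal/mol; the ethoxycarbonyl member's barrier less the methoxy member's makes a gap of +4.5 kcal/mol before the change and of +3.3 kcal/mol after, a move of 1.2 kcal/mol. Taking the counted pairs of the class together, 397 pairs of 293 reactions, a single barrier moves by a median of 2.5 kcal/mol, the gap of a pair by a median of 0.4 kcal/mol, signs left aside; eight of ten gaps stay within 1.2 kcal/mol; where the gap is called in electronic energy, in 225 pairs, the order holds in free energy in 179, turns in none and is too close to call in 46; the count takes in this pair too. With a further pair of the class in view, the gap in free energy is usually found within 1.2 kcal/mol of the gap in electronic energy; a barrier by itself moves by 2.5 kcal/mol in the median, at least twice as far as a gap (0.4 kcal/mol); how true the harmonic treatment is lies outside these numbers. With 1.2 kcal/mol, the move of this pair's gap lies within the allowance of 1.2 kcal/mol; the methoxy member has the lower barrier in electronic energy and in free energy alike: the order holds.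

How often such an estimate holds was counted on some computed cases of the class; for further cases it may hold less often.

B3LYP-D3(BJ)/def2-SVP puts the electronic barriers too low: on the same geometries ωB97M-V/def2-TZVP gives 31.4 kcal/mol for the methoxy member and 36.1 kcal/mol for the ethoxycarbonyl member.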